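`COC(=O)C[CH2:7][S:9][S@:4](C(C)(C)C)=[O:5]>>COC(=O)C[CH:7]=[S:9].CC(C)(C)[S:4][OH:5]`

`CC(C)(C)[S@:4](=[O:5])[S:9][CH2:7]c1cc(F)cc(F)c1>>CC(C)(C)[S:4][OH:5].Fc1cc(F)cc([CH:7]=[S:9])c1`

As drawn, from left to right, either reaction is a syn elimination of a thiosulfinate over five centres, giving a thiocarbonyl compound and a sulfenic acid.

The single change between the two structures is the group on C7. The (methoxycarbonyl)methyl member carries there a methylene unit that ends in a methyl ester. The 3,5-difluorophenyl member carries a benzene ring bonded to C7 through one ring carbon, with a fluorine atom on each of the two positions meta to that carbon. Everything else is common to both reactants. Each is a thiosulfinate in which C7 bears two hydrogens, one of them named H7, and is bonded to S9. S9 is bonded to S4, and S4 bears a tert-butyl group and the oxygen O5. In both reactions the H7-O5 bond forms, while H7-C7 and S9-S4 break. C7-S9 rises to a double bond, and S4-O5 drops to a single bond. At the transition state H7, C7, S9, S4 and O5 form a ring of five atoms. The varied group stands directly on C7, an atom that loses its bond to H7, and none of the group's own bonds is drawn as forming or breaking. C7 and S9 end up in the thiocarbonyl compound, which keeps the varied group and the other hydrogen on C7. The second product, common to both reactions, is the sulfenic acid, with the tert-butyl group on S4 and the former H7 on O5.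

A gap is called only where it is larger than 1.0 kcal/mol; either member's barrier starts from the reactant at its lowest located minimum; the barriers are given in electronic energy, in the gas phase; the geometries come from B3LYP-D3(BJ)/def2-SVP for both levels.

The (methoxycarbonyl)methyl member's barrier stands at 17.3 kcal/mol and the 3,5-difluorophenyl member's at 14.5 kcal/mol at B3LYP-D3(BJ)/def2-SVP: the 3,5-difluorophenyl member has the lower barrier, by 2.8 kcal/mol.

The (methoxycarbonyl)methyl member comes to a barrier of 27.6 kcal/mol at ωB97M-V/def2-TZVP, the 3,5-difluorophenyl member to one of 23.9 kcal/mol; the 3,5-difluorophenyl member's is the lower by 3.7 kcal/mol.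

The barriers move by +10.3 kcal/mol for the (methoxycarbonyl)methyl member and by +9.4 kcal/mol for the 3,5-difluorophenyl member between B3LYP-D3(BJ)/def2-SVP and ωB97M-V/def2-TZVP; with its sign, as the 3,5-difluorophenyl member's barrier less the (methoxycarbonyl)methyl member's, the gap reads -2.8 kcal/mol and then -3.7 kcal/mol: a move of 0.9 kcal/mol.

For the 79 pairs counted in this class, which 61 reactions make up, the same change of level moves a barrier by 10.8 kcal/mol in the median and a pair's gap by 0.7 kcal/mol, sizes without sign; eight of ten gaps move by 1.3 kcal/mol or less; among the 40 pairs with a called gap at B3LYP-D3(BJ)/def2-SVP the order is the same at ωB97M-V/def2-TZVP for 30, the other way round for 1 and too close to call for 9; this pair is among those counted.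

Should a further pair of this class come up, what the gap is at B3LYP-D3(BJ)/def2-SVP serves as the estimate at ωB97M-V/def2-TZVP, and eight of ten stay within 1.3 kcal/mol of that; a barrier by itself moves by 10.8 kcal/mol in the median, at least twice as far as a gap (0.7 kcal/mol); the 1.3 kcal/mol comes from the spread of the gaps' moves and says nothing of the error of either level.

With 0.9 kcal/mol, the move of this pair's gap lies within the allowance of 1.3 kcal/mol; the pair's order holds: the 3,5-difluorophenyl member has the lower barrier at B3LYP-D3(BJ)/def2-SVP and at ωB97M-V/def2-TZVP.

How often such an estimate holds was counted on some computed cases of the class; for further cases it may hold less often.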